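The bonds at stake in `c1coc([C@@H:4]2[N:3]=[CH:5][CH2:2]2)n1>>c1coc(/[CH:4]=[N:3]\[CH:5]=[CH2:2])n1` are C2-C4, C2-C5, N3-C4 and C5-N3, and all four join atoms that are neighbours in the reactant. C2-C4 breaks. C2-C5 rises to a double bond, N3-C4 rises to a double bond, and C5-N3 drops to a single bond. The step creates no connection between atoms that were unbonded, and the same atoms stand on both sides of the arrow.

The reactant holds a four-membered ring of C2, N3, C4 and C5. Within that ring the sole double bond is C5-N3, C2 is a methylene carbon, and C5 carries one hydrogen. C4 carries one hydrogen and the oxazole ring, attached through the carbon that lies between the ring oxygen and the ring nitrogen, and C4 is the stereocentre of the reactant as drawn.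

Breaking C2-C4 opens that ring into a chain with the atom sequence C2, C5, N3, C4, and the oxazole ring stands at its C4 end. In the product the double bonds sit at C2-C5 and N3-C4, joined through the single bond C5-N3. As drawn, the oxazole ring and C5 stand on the same side of the N3-C4 double bond, and the product holds no stereocentre. Every hydrogen stays on its carbon: C2 keeps two, C4 and C5 keep one each. The bonds of the oxazole ring are drawn alike on both sides.

What does it cost to reach the saddle point between the closed ring and the open chain?

No structure was relaxed in a solvent: each number there rests on single points at the gas-phase geometries and is set against the gas phase; energies are electronic, at B3LYP-D3(BJ)/def2-SVP, the barrier counted from the minimum at the reactant end of the path; 0.5 kcal/mol or less counts as about the same. For this step the calculation finds a barrier of 32.8 kcal/mol in the gas phase. In acetonitrile the conductor-like model raises the barrier by 0.7 kcal/mol and SMD raises it by 1.6 kcal/mol. In toluene the conductor-like model raises the barrier by 0.4 kcal/mol and SMD raises it by 1.1 kcal/mol: the first counts as about the same as in the gas phase. Between the two solvents in the conductor-like model the barrier differs by 0.3 kcal/mol, which counts as about the same. By charge is meant the IAO charge. The labelled atoms are the four ring atoms of the reactant as drawn, C2, N3, C4 and C5, and the bonds that change at them are C2-C4, which breaks, C2-C5 and N3-C4, which rise to double bonds, and C5-N3, which drops to a single bond. Signs aside, the labelled atoms bear about as much charge at the transition state as at the reactant end of the path. In every 100 steps computed alike whose labelled atoms bear about as much charge, signs aside, at the transition state, acetonitrile in the conductor-like model lowers the barrier in 48, raises it in 17 and leaves it about the same in 35: this step belongs to the 17 with the higher barrier; in SMD acetonitrile raises this step's barrier.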